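In `C/[C:5](O)=[C:1](/C)C[O:6][CH:7]=O>>C[C@:5](O)([CH:7]=O)[C@@:1]1(C)C[O:6]1`, C5-C7 and C1-O6 form and C7-O6 breaks: what does this step do to its atoms, and how does its barrier stand between two kinds of calculation? A carbon-carbon bond forms, a carbon-oxygen bond forms, a carbon-oxygen bond breaks and a carbon-carbon double bond becomes a single bond: this step and the other members of its class, steps that start from one molecule, taken from a public data set and computed anew, share this pattern of bonds. For the class it counts which bonds change and which of them share an atom, nothing else in the molecule; no member has more than 10 non-hydrogen atoms. The reactant is one open-chain molecule, an enol that is also a formate ester. C5 carries a methyl group and a hydroxyl group and is double-bonded to C1. C1 carries a second methyl group and a methylene group, and this methylene group is bonded to O6, the ester oxygen. The other bond of O6 runs to C7, the formyl carbon, which bears one hydrogen and a doubly bonded oxygen. At the saddle point, C5, C7, O6 and C1 make up a ring of four atoms. C5-C1 drops to a single bond. The product has a new three-membered ring, an epoxide made of C1, the methylene carbon and O6. C1 now bears its methyl group beside the two ring bonds and C5. C5 now bears its methyl group, its hydroxyl group, C1 and C7, which is now an aldehyde carbon. Both barriers are electronic energies in the gas phase, counted from the minimum at the reactant end of the path, on geometries from B3LYP-D3(BJ)/def2-SVP. -0.3 kcal/mol: by so much this step's barrier moves from B3LYP-D3(BJ)/def2-SVP, 64.0 kcal/mol, to ωB97M-V/def2-TZVP, 63.7 kcal/mol. Over 125 steps of the class, computed alike, that change has a median of +0.1 kcal/mol; its middle eight tenths run from -1.9 kcal/mol to +3.1 kcal/mol: this step lies inside that span. From B3LYP-D3(BJ)/def2-SVP to ωB97M-V/def2-TZVP the class hardly moves in the median, by +0.1 kcal/mol; a next step of this class computed alike is best given the allowance: 3.0 kcal/mol around its barrier at B3LYP-D3(BJ)/def2-SVP with the median added, which held for eight of ten or more of the counted steps. Left as it stands, this step's 64.0 kcal/mol at B3LYP-D3(BJ)/def2-SVP lies 0.3 kcal/mol from its barrier at ωB97M-V/def2-TZVP; adding the median gives 64.1 kcal/mol and leaves 0.4 kcal/mol: within the allowance; on this step the median added makes the miss larger, not smaller. The 125 steps counted include this step.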